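`COC(=O)C[C:1]#[N+:9][S-:8].C[CH:7]=[CH2:5]`

Let us start with the one place on the board that changes, the group on C1. Four groups are tried there: (methoxycarbonyl)methyl in `COC(=O)C[C:1]#[N+:9][S-:8]`, 4-chlorophenyl in `[S-:8][N+:9]#[C:1]c1ccc(Cl)cc1`, propyl in `CCC[C:1]#[N+:9][S-:8]` and 2-fluorophenyl in `Fc1ccccc1[C:1]#[N+:9][S-:8]`. Each of these carries the same chain of three atoms, C1, N9 and S8, with a triple bond drawn between C1 and N9, a positive charge on N9 and a negative charge on S8. The partner never changes. It is propene, `[CH2:5]=[CH:7]C`, in which C5 is the methylene end of the double bond and C7 is the carbon that carries the methyl group.

We write out the whole change for one member: `COC(=O)C[C:1]#[N+:9][S-:8].C[CH:7]=[CH2:5]>>COC(=O)C[C:1]1=[N:9][S:8][C@H:7](C)[CH2:5]1`. Two bonds form, C1-C5 and S8-C7. In the same step C5-C7 drops to a single bond, and C1-N9, drawn triple on the left, is drawn double on the right. The product, `COC(=O)CC1=NS[C@H](C)C1`, is a five-membered ring of one nitrogen, one sulfur and three carbons, and the other members give the same ring with their own group in place of the ester side chain.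

Now we look at what differs. The varied group stays outside the ring, joined to C1 by one bond, and we can sort the four members as drawn. In the (methoxycarbonyl)methyl and propyl members, the atom attached to C1 is a methylene carbon. In the (methoxycarbonyl)methyl member, that methylene carbon separates the ester group from C1. In the propyl member, the chain continues for two further carbons. In the 4-chlorophenyl and 2-fluorophenyl members, C1 is bonded directly to a benzene ring. Chlorine stands on the ring atom across from the one bonded to C1, and fluorine stands on the ring atom right beside it.

That gives us two pairs, and some open questions. How high is the barrier for each member? Does anything else differ from member to member, in the energy of the whole step or at the transition state?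

Let us agree on our terms: what follows is electronic energy at ωB97M-V/def2-TZVP on geometries from B3LYP-D3(BJ)/def2-SVP in the gas phase wherever nothing else is named, with each barrier counted from the separated molecules.

How high is the climb, then? In rising order of the barrier in electronic energy above the separated molecules at ωB97M-V/def2-TZVP//B3LYP-D3(BJ)/def2-SVP in the gas phase: the (methoxycarbonyl)methyl member, 9.2 kcal/mol, and the 4-chlorophenyl member, 9.3 kcal/mol, and the 2-fluorophenyl member, 9.6 kcal/mol, and the propyl member, 9.7 kcal/mol, about the same.

The next quantity to write beside those barriers belongs to the whole step. Each member ends in the same kind of ring, with its own group on C1. What is the energy of that change for each one? In rising order of the reaction energy in electronic energy between the separate, relaxed molecules of the two sides at ωB97M-V/def2-TZVP//B3LYP-D3(BJ)/def2-SVP in the gas phase: the (methoxycarbonyl)methyl member, -55.9 kcal/mol; the 4-chlorophenyl member, -53.4 kcal/mol, and the 2-fluorophenyl member, -53.3 kcal/mol, about the same; the propyl member, -50.6 kcal/mol.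

From the two ends of the step we turn to the saddle point between them, and we need two more terms for that: the bond orders are of Wiberg's kind, in the IAO basis and the charges are IAO charges, at B3LYP-D3(BJ)/def2-SVP. Where does the structure stand on the way from reactants to product? The transition state is early in all four members.

How far have the two new bonds come in each member? We take the pair with a methylene carbon on C1. C1-C5 has made 28% of its change in bond order at the transition state of the (methoxycarbonyl)methyl member, and S8-C7 has made 24% of its change in bond order. C1-C5 has made 29% of its change in bond order at the transition state of the propyl member, and S8-C7 has made 25% of its change in bond order.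

Now the pair with the benzene ring on C1. C1-C5 has made 28% of its change in bond order at the transition state of the 4-chlorophenyl member, and S8-C7 has made 24% of its change in bond order. C1-C5 has made 30% of its change in bond order at the transition state of the 2-fluorophenyl member, and S8-C7 has made 25% of its change in bond order.

What is the distance across the new carbon-carbon contact? The optimised structures of the methylene pair have C1-C5 at 2.22 Å at the transition state of the (methoxycarbonyl)methyl member and C1-C5 at 2.21 Å at the transition state of the propyl member. Those of the benzene pair have C1-C5 at 2.25 Å at the transition state of the 4-chlorophenyl member and C1-C5 at 2.24 Å at the transition state of the 2-fluorophenyl member.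

Then we go atom by atom, beginning with C1, the atom that bears the varied group. In the methylene pair the calculation assigns a charge of 0.12 e on C1 at the transition state of the (methoxycarbonyl)methyl member and a charge of 0.12 e on C1 at the transition state of the propyl member. In the benzene pair we read a charge of 0.11 e on C1 at the transition state of the 4-chlorophenyl member and a charge of 0.10 e on C1 at the transition state of the 2-fluorophenyl member.

What about the two carbons of propene? We take one member from each pair. The (methoxycarbonyl)methyl member carries a charge of -0.32 e on C5 at the transition state of the (methoxycarbonyl)methyl member and a charge of -0.10 e on C7. The 2-fluorophenyl member carries a charge of -0.32 e on C5 at the transition state of the 2-fluorophenyl member and a charge of -0.10 e on C7.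

One atom remains on our board, S8, at the other end of the chain from C1. All four members have it, and it takes up the new bond to C7. In rising order of the charge on S8 at the transition state: the propyl member, -0.04 e, and the (methoxycarbonyl)methyl member, -0.03 e, about the same; the 4-chlorophenyl member, 0.01 e, and the 2-fluorophenyl member, 0.03 e, about the same.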